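Notes to self on one step, starting from the drawing. In the reactant `C/[CH:7]=[C:5](/O)[N:9](N)[C:2](=O)O`, C7 carries a methyl group and one hydrogen and is doubly bonded to C5. C5 carries a hydroxyl group and is singly bonded to N9. N9 has three neighbours: C5, C2 and the nitrogen of an amino group. C2 is the carbon of a carboxyl group, with one doubly bonded oxygen and one hydroxyl group, and its single link to the rest of the molecule runs through N9. The product is drawn as `C[CH:7]([C:2](=O)O)/[C:5](O)=[N:9]/N`. The steps of its class are taken from two public data sets and computed anew: those in which the same pattern of bonds between the same elements forms, breaks and changes in order.

Both structures are open chains, with no ring in either drawing, and they hold the same atoms: one molecule rearranges into an isomer. The carboxyl group changes its point of attachment from N9 to C7. Four bonds change, all of them among C2, N9, C5 and C7. C2-C7 forms. N9-C2 breaks. N9-C5 rises to a double bond. C5-C7 drops to a single bond. At the saddle point, these four reacting atoms form a ring of four atoms. No hydrogen changes place in the drawing: the hydrogen on C7, the hydroxyl hydrogens and the two amino hydrogens all stay where they are. The methyl group stays on C7, the hydroxyl group on C5 and the amino group on N9, and the nitrogen-nitrogen bond is drawn single on both sides. What is new in the product is a carbon-carbon link from C7 to the carboxyl group, which leaves C7 with four singly bonded neighbours, and a carbon-nitrogen double bond, which leaves N9 with two neighbours.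

Gas phase, electronic energies, barriers from the minimum at the reactant end of the path; the geometries come from B3LYP-D3(BJ)/def2-SVP. From B3LYP/def2-SVP to B3LYP-D3(BJ)/def2-SVP this step's barrier goes from 49.4 kcal/mol to 49.3 kcal/mol: by -0.1 kcal/mol. The 196 steps of its class computed alike show -0.1 kcal/mol in the median for that change, eight of ten between -1.3 kcal/mol and +0.7 kcal/mol: this step lies inside that span. The class's median move, -0.1 kcal/mol, is small: what counts on a next step of this class computed alike is the allowance: the barrier at B3LYP/def2-SVP with the median added came within 1.2 kcal/mol of the barrier at B3LYP-D3(BJ)/def2-SVP in eight of ten or more of these steps. For this step too the sum came within the allowance: 49.3 kcal/mol, 0.0 kcal/mol from its barrier at B3LYP-D3(BJ)/def2-SVP; taken as it is, the barrier at B3LYP/def2-SVP misses that at B3LYP-D3(BJ)/def2-SVP by 0.1 kcal/mol; this step is one of the 196 steps counted.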